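How high is the barrier of the step `CC(C)/[C:2](C)=[S+:4]/[O-:5].COC(=O)[CH:8]=[CH2:9]>>COC(=O)[C@H:8]1[O:5][S:4][C@@:2](C)(C(C)C)[CH2:9]1`, and what does that number rest on?

In the sulfur-containing molecule, C2 carries a methyl group and an isopropyl group and is double-bonded to S4, which bears a positive charge and is bonded to O5, which bears a negative charge. In the alkene, C8 carries the methyl ester group and is double-bonded to C9, a bare methylene end. The step drawn here, read from left to right, is a 1,3-dipolar cycloaddition of a sulfine (a thiocarbonyl oxide) to an alkene. C2-C9 forms and O5-C8 forms, while C2-S4 drops to a single bond and C9-C8 drops to a single bond. The product is a five-membered ring of C2, S4, O5, C8 and C9. At the transition state the reacting atoms form a ring of five atoms, with the approach endo and the ester carbonyl group s-cis to the C8-C9 double bond.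

The forecaster reasoned that the polarised sulfur-oxygen unit and the ester-bearing alkene should pair reasonably well. The forecaster thought that the methyl and isopropyl groups on C2 would hinder the approach to C9. The forecaster judged that the sulfur-oxygen unit would be no especially good electron source. For the overall energy, the forecaster reasoned that two sigma bonds replacing two pi bonds should favour the product. The forecaster thought that the weak carbon-sulfur pi bond would help further. The forecaster expected the weak sulfur-oxygen single bond and the quaternary C2 to cost energy in return, and it expected the step to release energy on balance.

What follows is electronic energy at ωB97M-V/def2-TZVP on geometries from B3LYP-D3(BJ)/def2-SVP in the gas phase wherever nothing else is named, with each barrier counted from the separated molecules. The calculation finds a barrier in electronic energy above the separated molecules at ωB97M-V/def2-TZVP//B3LYP-D3(BJ)/def2-SVP in the gas phase that comes to 19.4 kcal/mol. The blind forecast of 17.0 kcal/mol for the barrier in electronic energy above the separated molecules at ωB97M-V/def2-TZVP//B3LYP-D3(BJ)/def2-SVP in the gas phase was 2.4 kcal/mol too low.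

The saddle point stays the same when the count starts elsewhere. That start yields a barrier in electronic energy above the complex of the two partners at ωB97M-V/def2-TZVP//B3LYP-D3(BJ)/def2-SVP in the gas phase that comes to 24.5 kcal/mol. The two starting points can also be compared on the method that produced the geometries. Counted from the complex of the two partners the barrier in electronic energy at B3LYP-D3(BJ)/def2-SVP in the gas phase is 9.6 kcal/mol higher than counted from the separated molecules. The depth of the complex is no sharp number here: in a double-zeta basis close partners borrow each other's basis functions, and that lowers both the complex and the transition state by a few kcal/mol against the separated molecules.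

The next variable is the method, with the geometries kept. Side by side, the barrier in electronic energy above the separated molecules in the gas phase, always with the saddle point and the minima on both sides as optimised at B3LYP-D3(BJ)/def2-SVP, comes to 7.9 kcal/mol at B3LYP-D3(BJ)/def2-SVP, 18.9 kcal/mol at B3LYP/6-31G(d), 8.1 kcal/mol at B3LYP-D3(BJ)/6-31G(d), 13.8 kcal/mol at M06-2X/6-311+G(d,p) and 19.4 kcal/mol at ωB97M-V/def2-TZVP. Each entry can be set against the method that made the geometries. Taken in turn, going from B3LYP-D3(BJ)/def2-SVP to B3LYP/6-31G(d)//B3LYP-D3(BJ)/def2-SVP, in electronic energy in the gas phase, raises the barrier, counted from the separated molecules, by 10.9 kcal/mol. Next, going from B3LYP-D3(BJ)/def2-SVP to B3LYP-D3(BJ)/6-31G(d)//B3LYP-D3(BJ)/def2-SVP, in electronic energy in the gas phase, moves the barrier, counted from the separated molecules, by 0.2 kcal/mol, which counts as about the same. Finally, going from B3LYP-D3(BJ)/def2-SVP to M06-2X/6-311+G(d,p)//B3LYP-D3(BJ)/def2-SVP, in electronic energy in the gas phase, raises the barrier, counted from the separated molecules, by 5.8 kcal/mol.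

The surrounding medium comes last. For one solvent, going from the gas phase to a conductor-like polarizable continuum model of acetonitrile at B3LYP-D3(BJ)/def2-SVP, in electronic energy, raises the barrier, counted from the separated molecules, by 2.2 kcal/mol, and going from the gas phase to the SMD (solvation model based on density) continuum model of acetonitrile at B3LYP-D3(BJ)/def2-SVP, in electronic energy, raises the barrier, counted from the separated molecules, by 1.9 kcal/mol. For the other, going from the gas phase to a conductor-like polarizable continuum model of toluene at B3LYP-D3(BJ)/def2-SVP, in electronic energy, raises the barrier, counted from the separated molecules, by 1.2 kcal/mol, and going from the gas phase to the SMD (solvation model based on density) continuum model of toluene at B3LYP-D3(BJ)/def2-SVP, in electronic energy, raises the barrier, counted from the separated molecules, by 1.7 kcal/mol.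

The step leads to the ring. The path has a reaction energy in electronic energy between the minima at the two ends of the path at ωB97M-V/def2-TZVP//B3LYP-D3(BJ)/def2-SVP in the gas phase that comes to -23.0 kcal/mol. It also has a reaction energy in electronic energy between the minima at the two ends of the path at B3LYP-D3(BJ)/def2-SVP in the gas phase that comes to -25.9 kcal/mol. The two sides have a reaction energy in electronic energy between the separate, relaxed molecules of the two sides at ωB97M-V/def2-TZVP//B3LYP-D3(BJ)/def2-SVP in the gas phase that comes to -28.2 kcal/mol. The blind forecast of -24.0 kcal/mol for the reaction energy in electronic energy between the separate, relaxed molecules of the two sides at ωB97M-V/def2-TZVP//B3LYP-D3(BJ)/def2-SVP in the gas phase was 4.2 kcal/mol too high.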